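`COC(=O)[c:8]1c(=O)o[cH:9][cH:5][cH:6]1.COC[CH:2]=[CH2:1]`

Two bonds have to be made, C8-C1 and C9-C2, and no bond has to break, in `COC(=O)[c:8]1c(=O)o[cH:9][cH:5][cH:6]1.COC[CH:2]=[CH2:1]>>COC[C@H:2]1[C@H:9]2OC(=O)[C@:8](C(=O)OC)([CH:6]=[CH:5]2)[CH2:1]1`. As drawn, from left to right, this step is a Diels-Alder reaction of a 2-pyrone with an alkene.

I read the reactant `COC(=O)[c:8]1[cH:6][cH:5][cH:9]oc1=O` atom by atom. Its ring has six atoms. They are C8, C6, C5, C9, the ring oxygen and the carbonyl carbon. C8 carries the ester group and no hydrogen, and it is bonded to the carbonyl carbon. C9 carries a hydrogen and is bonded to the ring oxygen. C6 and C5 each carry a hydrogen. C8 and C9 are linked through C6 and C5 on one side, and through the carbonyl carbon and the ring oxygen on the other.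

Now the alkene `[CH2:1]=[CH:2]COC`. C1 is its methylene end. C2 carries the methoxymethyl group. The labels pair C1 with C8 and C2 with C9.

Then the product `COC[C@@H:2]1[CH2:1][C@@:8]2(C(=O)OC)[CH:6]=[CH:5][C@@H:9]1OC2=O`. The new ring runs through C8, C1, C2, C9, C5 and C6. The carbonyl carbon and the ring oxygen stay as a bridge between C8 and C9. The ester group stays on C8, and the methoxymethyl group stays on C2.

I do the bookkeeping on the drawn bonds. C1-C2 drops to a single bond. C8-C6 and C5-C9 each drop to a single bond. C6-C5 rises to a double bond. That settles the structures, and the energies are the next task.

For the energies I fix my terms: energies are given in electronic energy at B3LYP-D3(BJ)/def2-SVP in the gas phase, unless something else is named, and a barrier is counted from the complex of the two partners. For the bonds, bond orders are Wiberg bond orders in the IAO basis.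

I walk the path from the reactant end, watching the atom pairs C8 and C1, C9 and C2. 23% into the stretch of the path in which the bonds change, the electronic energy at B3LYP-D3(BJ)/def2-SVP in the gas phase stands at 15.9 kcal/mol above the complex of the two partners; C8-C1 is 2.48 Å long (bond order 0.12), C9-C2 is 2.42 Å long (0.14).

Where does the transition state lie? The transition state comes at 48% of the stretch of the path in which the bonds change. Judged by how far the bond changes have come, the transition state is early.

How high does it stand? The calculation gives a 21.6 kcal/mol barrier in electronic energy above the complex of the two partners at B3LYP-D3(BJ)/def2-SVP in the gas phase. Beside it stands a 24.1 kcal/mol barrier in electronic energy above the complex of the two partners at ωB97M-V/def2-TZVP//B3LYP-D3(BJ)/def2-SVP in the gas phase. Along the path the bonds change in one stage.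

Once more I read C8-C1 and C9-C2. 73% into the stretch of the path in which the bonds change, the electronic energy at B3LYP-D3(BJ)/def2-SVP in the gas phase stands at 10.9 kcal/mol above the complex of the two partners; C8-C1 is 2.03 Å long (bond order 0.67), C9-C2 is 1.83 Å long (0.77). The point at 73% of that stretch is not the path's end: its energy stands 30.8 kcal/mol above the minimum at the product end of the path. For the whole step I have a -19.9 kcal/mol reaction energy in electronic energy between the minima at the two ends of the path at B3LYP-D3(BJ)/def2-SVP in the gas phase. B3LYP-D3(BJ)/def2-SVP puts this step's reaction energy too high: on the same geometries ωB97M-V/def2-TZVP gives -27.3 kcal/mol.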